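What sits on and next to the reacting atoms of `C[N-:6][N+:1]#[C:4]C(F)(F)F.Clc1cccc([C:3]#[N:2])c1>>C[n:6]1[n:1][c:4](C(F)(F)F)[n:2][c:3]1-c1cccc(Cl)c1`? The left side holds two molecules. In `C[N-:6][N+:1]#[C:4]C(F)(F)F`, N6 carries a methyl group and a formal negative charge, N1 carries a formal positive charge and has a triple bond to C4, and C4 carries a trifluoromethyl group. In `Clc1cccc([C:3]#[N:2])c1`, C3 has a triple bond to N2 and carries a benzene ring, and that ring bears a chlorine atom meta to the cyano group. N2 has no other neighbour.

As drawn, from left to right, this step is a 1,3-dipolar cycloaddition of a nitrile imine to a nitrile.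

What stands on the right side? It holds one molecule, `C[n:6]1[n:1][c:4](C(F)(F)F)[n:2][c:3]1-c1cccc(Cl)c1`, a triazole with no formal charge on any atom. Its five-membered ring runs from N6 to N1, on to C4, N2 and C3, and back to N6.

Which bonds are new? Two bonds form. C4-N2 joins the carbon that carries the trifluoromethyl group to the nitrogen of the nitrile. N6-C3 joins the nitrogen that carries the methyl group to the carbon of the nitrile, and N6 then has three neighbours: the methyl carbon, N1 and C3.

Which bonds are gone? No atom of the left side parts from a bonded neighbour. C4-N1 and N2-C3 are each drawn as a triple bond on the left. On the right, each stands as a bond of the ring.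

A reaction energy is the difference between the separate, relaxed molecules of the two sides; the energies are electronic, in the gas phase; the geometries come from B3LYP-D3(BJ)/def2-SVP and stay the same at both levels. This step's reaction energy is -87.2 kcal/mol at B3LYP-D3(BJ)/def2-SVP and -89.1 kcal/mol at ωB97M-V/def2-TZVP; the shift is -1.9 kcal/mol. Within the class, over 63 counted steps, the shift has its median at -1.9 kcal/mol; -3.8 kcal/mol to -0.7 kcal/mol holds eight of ten; this step is among those counted and lies inside that span. On a further step of the class, the estimate of the reaction energy at ωB97M-V/def2-TZVP is the value at B3LYP-D3(BJ)/def2-SVP less 1.9 kcal/mol, allowing 1.9 kcal/mol, that span's farthest reach from its median; such a margin covers the move from one level to the other and says nothing of the error left at the second. On this step -87.2 kcal/mol less 1.9 kcal/mol gives -89.1 kcal/mol, which is the value computed at ωB97M-V/def2-TZVP to the tenth.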